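In `[C-:7]#[O+:2].CC[C:4](=O)[NH:6]O>>CC[C:4](=O)[C:7](=[O:2])[NH:6]O`, two bonds have to form and one has to break: C4-C7 and N6-C7 are the new bonds, and N6-C4 breaks. C7-O2 is drawn as a triple bond on the left and as a double bond on the right. Read from the structures, C4 is the carbonyl carbon that carries the ethyl group and N6 is the nitrogen that carries the hydroxyl group; on the left these two atoms are bonded to each other, and on the right C7 stands between them. The formal charges on C7 and O2 are gone in the product, where C7 is a second carbonyl carbon next to C4. At the saddle point, three of the four labelled atoms form a ring, and a bond that changes lies outside it. That saddle point and the minima on both sides were optimised at B3LYP-D3(BJ)/def2-SVP in the gas phase; every other level here is a single point on those geometries. Two questions are open. How high is this one saddle point at each level? And by how much, and in which direction, does each single-point level differ from the level of the geometry? Throughout, energies are given in electronic energy at B3LYP-D3(BJ)/def2-SVP in the gas phase, unless something else is named, and a barrier is counted from the separated molecules. At the geometry's own level, the step has a 50.7 kcal/mol barrier in electronic energy above the separated molecules at B3LYP-D3(BJ)/def2-SVP in the gas phase. The first of the single-point levels assigns it a 58.2 kcal/mol barrier in electronic energy above the separated molecules at M06-2X/def2-TZVP//B3LYP-D3(BJ)/def2-SVP in the gas phase. The second assigns it a 58.1 kcal/mol barrier in electronic energy above the separated molecules at ωB97M-V/def2-TZVP//B3LYP-D3(BJ)/def2-SVP in the gas phase. Now the differences, in the same order of levels. Set against B3LYP-D3(BJ)/def2-SVP, M06-2X/def2-TZVP//B3LYP-D3(BJ)/def2-SVP raises the barrier, counted from the separated molecules, by 7.5 kcal/mol, both in electronic energy in the gas phase. For the second single-point level, set against B3LYP-D3(BJ)/def2-SVP, ωB97M-V/def2-TZVP//B3LYP-D3(BJ)/def2-SVP raises the barrier, counted from the separated molecules, by 7.5 kcal/mol, both in electronic energy in the gas phase.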